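Notes to self on the aldehyde plus chlorinated ring case, forecast against calculation.

The forecaster thought at once of a ring-closing addition in which the carbon-oxygen double bond of the aldehyde adds across the two ends of the conjugated ring. The forecaster reasoned that a carbonyl group without a catalyst should be a reluctant participant, so the barrier should lie above that of an all-carbon counterpart. The forecaster argued that the chlorine sits on the very carbon that has to bond to the carbonyl carbon, and it reasoned that its inductive pull would make that end less nucleophilic. It thought as well that the chlorine's weak donation would push density toward the other end of the ring system, which in the forecaster's view would be the poorer pairing for a polarised carbonyl. All of this was expected to push the barrier up.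

On geometry, the forecaster pictured an uneven saddle point. The carbon-carbon contact was expected to be the shorter of the two new contacts, and the carbon-oxygen contact was expected to be the longer one. On position, the forecaster assumed a limited release of energy together with a barrier of some height, so the saddle point should lie about midway along the path.

Now the structures themselves, to keep the labels straight. The whole reaction is `Cl[C:3]1=[CH:7][CH:6]=[CH:4]C1.C[CH:1]=[O:9]>>C[C@@H:1]1[C@@:3]2(Cl)C[C@H:4]([CH:6]=[CH:7]2)[O:9]1`. For names, partner A is `Cl[C:3]1=[CH:7][CH:6]=[CH:4]C1`, which bears C3, C4, C6 and C7, and partner B is `C[CH:1]=[O:9]`, which bears C1 and O9. In partner A the chlorine is on C3, which is double-bonded to C7; C7 is joined to C6, and C6 is double-bonded to C4. An unlabelled methylene carbon links C4 back to C3, so the drawn ring has five members. In partner B the methyl group is on C1, which is double-bonded to O9. Two bonds form: C3-C1 forms and C4-O9 forms. In the product, `C[C@H:1]1[O:9][C@H:4]2[CH:6]=[CH:7][C@:3]1(Cl)C2`, C7-C6 rises to a double bond. C3-C7 drops to a single bond, C6-C4 drops to a single bond, and C1-O9 drops to a single bond. The reacting atoms make a ring of six at the transition state, and the path treated is the endo one.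

Geometry comes next. For the carbon-carbon contact the optimised saddle point has a C3-C1 distance of 2.00 Å at the transition state, on its way to a C3-C1 distance of 1.57 Å at the product end of the path. On that length, the blind forecast of 2.10 Å for C3-C1 at the transition state is 0.10 Å longer than the calculated value and counts as a hit. The contact to oxygen shows a C4-O9 distance of 2.02 Å, and it ends as a C4-O9 distance of 1.46 Å at the product end of the path. The blind forecast of 2.27 Å for C4-O9 at the transition state is 0.25 Å longer than the calculated value.

One check on the saddle point: it carries a single imaginary frequency of 560i cm-1. Within that mode, of the stretching of the two forming bonds in the imaginary mode, C3-C1 makes up 68%.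

What does reaching this geometry cost each molecule? A convention is needed before any energy: the level is B3LYP-D3(BJ)/def2-TZVP//B3LYP-D3(BJ)/def2-SVP in the gas phase and the energies are given in electronic energy, unless something else is named; a barrier is counted from the separated molecules. Bending the ring compound takes 23.9 kcal/mol of electronic energy to distort partner A into its transition-state shape at B3LYP-D3(BJ)/def2-SVP in the gas phase. The aldehyde needs 14.0 kcal/mol of electronic energy to distort partner B into its transition-state shape at B3LYP-D3(BJ)/def2-SVP in the gas phase. Set against both stands an electronic interaction energy of -21.0 kcal/mol between the two distorted partners at the transition state at B3LYP-D3(BJ)/def2-SVP in the gas phase.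

Then the barrier itself, and how it depends on the method. Across the methods tried, with the saddle point and the minima on both sides kept as optimised at B3LYP-D3(BJ)/def2-SVP, the barrier in electronic energy above the separated molecules in the gas phase comes to 16.8 kcal/mol at B3LYP-D3(BJ)/def2-SVP, 16.1 kcal/mol at B3LYP-D3(BJ)/6-31G(d), 20.5 kcal/mol at ωB97M-V/def2-TZVP, 19.9 kcal/mol at ωB97X-D/def2-SVP and 20.9 kcal/mol at B3LYP-D3(BJ)/def2-TZVP. As for the height, the blind forecast of 24.0 kcal/mol for the barrier in electronic energy above the separated molecules at B3LYP-D3(BJ)/def2-TZVP//B3LYP-D3(BJ)/def2-SVP in the gas phase lies 3.1 kcal/mol over the calculated value. For the whole step the calculation finds a reaction energy of -3.5 kcal/mol in electronic energy between the separate, relaxed molecules of the two sides at B3LYP-D3(BJ)/def2-TZVP//B3LYP-D3(BJ)/def2-SVP in the gas phase. A quick look at the medium: going from the gas phase to the SMD (solvation model based on density) continuum model of acetonitrile at B3LYP-D3(BJ)/def2-SVP, in electronic energy, raises the barrier, counted from the separated molecules, by 1.7 kcal/mol.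

Last question: how far have the bonds come at the saddle point? A definition to note: bond orders are Wiberg bond orders in the IAO basis and charges are IAO charges, at B3LYP-D3(BJ)/def2-SVP. For the carbon-carbon bond, C3-C1 stands at 51% of its change in bond order at the transition state. For the bond to oxygen, C4-O9 stands at 40% of its change in bond order. As a single figure, on average the two forming bonds stand at 45% of their change in bond order. The electron count between the molecules has also moved: partner A has given up 0.21 e of charge at the transition state. Regarding where the saddle point lies on the path, the blind forecast that the transition state would be central holds: the transition state is central. With the geometries unchanged, a better level, ωB97M-V/def2-TZVP, gives this step a reaction energy of -12.3 kcal/mol.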